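The bonds to be made and broken stand in `[H]/N=[C:5](/OC)[O:8][CH:3]=O>>[H]/N=[CH:5]/OC.O=[C:3]=[O:8]`: C5-H3 forms, C3-H3 breaks and C5-O8 breaks. What changes in this step is this: a carbon-hydrogen bond forms, a carbon-hydrogen bond breaks, a carbon-oxygen bond breaks and a carbon-oxygen single bond becomes a double bond; the class of this step holds steps that start from one molecule, taken from two public data sets and computed anew, that share one pattern of such changes with it. In the steps of one class the same bonds change and the same ones share an atom; the members have at most 9 non-hydrogen atoms. The reactant `[H]/N=[C:5](/OC)[O:8][CH:3]=O` is a single open-chain molecule, neutral as drawn, in which O8 links two carbons, C5 and C3. C5 carries an imine nitrogen, joined to it by a double bond and bearing one hydrogen, a methoxy group and O8. C3 is a formyl carbon: it carries H3, a doubly bonded oxygen and O8. The path from H3 to C5 in the drawing runs through C3 and O8. C3-O8, a single bond as drawn in the reactant, rises to a double bond. At the saddle point the reacting atoms C5, O8, C3 and H3 form a ring of four atoms. The step gives two molecules: `[H]/N=[CH:5]/OC`, where C5 bears the former H3 as its new substituent, and carbon dioxide, `O=[C:3]=[O:8]`, whose C3 bears two doubly bonded oxygens, O8 among them. On geometries from B3LYP-D3(BJ)/def2-SVP throughout: electronic energies in the gas phase, with barriers from the minimum at the reactant end of the path. Between M06-2X/def2-TZVP and ωB97M-V/def2-TZVP this step's barrier moves by -2.6 kcal/mol: from 64.6 kcal/mol to 62.0 kcal/mol. That move has a median of -2.3 kcal/mol in its class (64 steps computed alike) and runs from -2.9 kcal/mol to -1.5 kcal/mol in eight of ten: this step lies inside that span. For a next step computed alike expect the barrier at ωB97M-V/def2-TZVP within 0.8 kcal/mol of its barrier at M06-2X/def2-TZVP plus the class's median: eight of ten or more of the counted steps lay inside. Taken as it is, this step's barrier at M06-2X/def2-TZVP misses the one at ωB97M-V/def2-TZVP by 2.6 kcal/mol; once the median is added the distance is 0.3 kcal/mol (the sum: 62.3 kcal/mol): within the allowance. This step is one of the 64 steps counted.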